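The question is which bonds between the labelled atoms change in the step `CC[n:3]1[n:8][c:2](-c2ccc(Br)cc2)[o:4][c:7]1=O>>CC[N-:3][N+:8]#[C:2]c1ccc(Br)cc1.O=[C:7]=[O:4]`, and what barrier belongs to it.

C2 carries a para-bromophenyl group, N3 carries an ethyl group, and C7 carries a carbonyl oxygen outside the ring. These three atoms belong to a ring of five atoms, and the sequence round it runs N3, N8, C2, O4, C7 and back to N3. The reactant is neutral and carries no formal charge. As drawn, from left to right, this step is a loss of carbon dioxide from a 1,3,4-oxadiazol-2(3H)-one to a nitrile imine.

The reactant is one molecule and the products are two, `CC[N-:3][N+:8]#[C:2]c1ccc(Br)cc1` and `O=[C:7]=[O:4]`. Two bonds of the ring break, C2-O4 and N3-C7. O4 and C7 are neighbours in the ring, so these two cuts remove them as one unit, with the carbonyl oxygen still on C7. That unit is carbon dioxide, and C7-O4 rises to a double bond in it. In the reactant C7 has three neighbours, N3, O4 and the carbonyl oxygen; in carbon dioxide it has two, both of them oxygens. The remaining three ring atoms form an open chain, with N8 in its middle. C2-N8 becomes a triple bond, which leaves C2 with the para-bromophenyl group as its one other neighbour. N8 bears a formal positive charge, and N3, now with the ethyl group and N8 as its neighbours, bears a formal negative charge.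

In this class one molecule passes through the saddle point; level, geometries and harmonic frequencies: B3LYP-D3(BJ)/def2-SVP; an ideal gas, 298.15 K, 1 atm; barriers count from the reactant at its lowest located minimum. The Gibbs free energy of activation is the electronic barrier plus the changes in zero-point energy and thermal enthalpy, plus the entropy term, which is minus the temperature times the change in entropy. A correction of -4.4 kcal/mol leads from this step's barrier of 54.9 kcal/mol in electronic energy to 50.5 kcal/mol in free energy. By itself the entropy term is -1.9 kcal/mol: on one molecule's way to the saddle point, translation and nearly all rotation stay as they were. 92 steps counted for the class: a median correction of -5.0 kcal/mol, four in five between -5.7 kcal/mol and -4.2 kcal/mol; this step's correction lies inside that range. To estimate a further step of this class, take 5.0 kcal/mol off its electronic barrier and expect to be within 0.8 kcal/mol, as for at least four in five counted steps. Here: 49.9 kcal/mol with the median correction, 50.5 kcal/mol by the calculation: 0.6 kcal/mol apart, inside the margin.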